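`CC(=O)[C@@H:4]([CH2:7]C(C)C)[O:8][CH:9]=[O:5]`

Groups first. C4 carries the ketone group and the ester oxygen O8. C7 stands next to C4 and carries an isopropyl group and H7. O8 belongs to a formate group, with C9 as its carbon and O5 as its carbonyl oxygen. Here is the step as drawn: `CC(=O)[C@@H:4]([CH2:7]C(C)C)[O:8][CH:9]=[O:5]>>CC(=O)/[CH:4]=[CH:7]\C(C)C.[O:8]=[CH:9][OH:5]`. The step drawn here, read from left to right, is an ester pyrolysis (syn elimination of an acid from a carboxylic or carbonic ester).

Now the bonds. H7-O5 forms. H7-C7 breaks. C4-O8 breaks. C7-C4 rises to a double bond, O8-C9 rises to a double bond, and C9-O5 drops to a single bond. I count the reacting atoms: H7, C7, C4, O8, C9, O5. That makes a ring of six atoms at the transition state.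

What would someone expect from these structures alone? The forecaster reasoned that the path should run in one stage through a single transition state. That transition state should be central, with H7 partly moved and C4-O8 partly broken. The forecaster expected H7-O5 to change before C4-O8. It reasoned that moving H7 to the carbonyl oxygen O5 would be the easier motion. It thought that the charges developing on O8 and C4 would be the costlier part. The forecaster argued that the ketone on C4 would disfavour cationic character there. The same ketone should raise the barrier somewhat above that of a simple alkyl formate. The forecaster guessed a figure for that barrier.

I keep those expectations in hand and walk the path. Unless something else is named, barriers are counted from the minimum at the reactant end of the path and given in electronic energy, in the gas phase, at B3LYP-D3(BJ)/def2-SVP. Bond orders are Wiberg bond orders in the IAO basis. My three bonds to watch are H7-O5, H7-C7 and C4-O8. 4% into the stretch of the path in which the bonds change, the electronic energy at B3LYP-D3(BJ)/def2-SVP in the gas phase stands at 22.6 kcal/mol above the minimum at the reactant end of the path; H7-O5 is 1.93 Å long (bond order 0.03), H7-C7 is 1.09 Å long (0.90), C4-O8 is 1.60 Å long (0.81).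

Where does the transition state lie? The transition state is reached at 65% of the stretch of the path in which the bonds change. The blind forecast that the transition state would be central holds: judged by how far the bond changes have come at the transition state, 49% on average (under 40% early, over 60% late), the transition state is central; the per cent of the stretch says where it lies on the way, which is another measure.

Do the bonds change together or one after the other? C4-O8 has made half of its change by 57% of the stretch of the path in which the bonds change. H7-C7 has made half of its change by 67% of that stretch. H7-O5 has made half of its change by 70% of that stretch. The blind forecast that H7-O5 would change before C4-O8 along the path has the numbers leaning against it: they put C4-O8 ahead, though not by enough on every measure for a firm call. For the shape of the path, the forecast that the path would run in one stage holds: the path runs in one stage.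

I go on to H7-O5, H7-C7 and C4-O8 once more. 75% into the stretch of the path in which the bonds change, the electronic energy at B3LYP-D3(BJ)/def2-SVP in the gas phase stands at 42.3 kcal/mol above the minimum at the reactant end of the path; H7-O5 is 1.18 Å long (bond order 0.54), H7-C7 is 1.47 Å long (0.27), C4-O8 is 2.10 Å long (0.17). At 75% of that stretch the path is not yet at its end: the energy there lies 34.4 kcal/mol above the minimum at the product end of the path. A reaction energy that comes to 7.9 kcal/mol between the minima at the two ends of the path, in electronic energy at B3LYP-D3(BJ)/def2-SVP in the gas phase.

How high is the barrier? The calculation gives a barrier that comes to 53.2 kcal/mol above the minimum at the reactant end of the path, in electronic energy at ωB97M-V/def2-TZVP//B3LYP-D3(BJ)/def2-SVP in the gas phase. Next to it stands a barrier that comes to 47.3 kcal/mol above the minimum at the reactant end of the path, in electronic energy at B3LYP-D3(BJ)/def2-SVP in the gas phase. The blind forecast of 41.0 kcal/mol for the barrier in electronic energy above the minimum at the reactant end of the path at B3LYP-D3(BJ)/def2-SVP in the gas phase proved 6.3 kcal/mol too low.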